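Student: In `O=[C:5]=[N:9][C@H:1](O)[CH:8]=O>>O=[C:5]1[N:9]([CH:8]=O)[C@H:1]1O`, which bonds move, in what sequence, and how high is the climb?

Start with what the drawing shows. In the reactant `O=[C:5]=[N:9][C@H:1](O)[CH:8]=O`, C1 carries four things: a hydrogen, a hydroxyl group, the formyl carbon C8 and the nitrogen N9. N9 is the nitrogen of an isocyanate group, and C5 is the carbon of that group, doubly bonded to N9 on one side and to an oxygen on the other. In the product `O=[C:5]1[N:9]([CH:8]=O)[C@H:1]1O`, C1, N9 and C5 make up a three-membered ring, C5 keeps its oxygen, and the formyl group sits on N9. Reading one drawing against the other, C1-C5 forms, C8-N9 forms and C1-C8 breaks. The reacting atoms C1, C5, C8 and N9 form a ring of four atoms at the transition state.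

What would one expect from these structures alone? A forecaster reasoned that C1 already has four neighbours and so could not take on C5 until it had let go of C8. It therefore expected the formyl shift to come first, with C1-C8 stretching while C8 leans onto N9, and it expected the ring closure C1-C5 to come afterwards. The forecaster pictured a path in two stages, with the migration on the way up and the closure on the way down. It thought that the transition state should sit midway, since a bridged acyl shift would be neither early nor late. The forecaster judged that the barrier should be very high, because a carbon-carbon bond would have to break with no base, catalyst or solvent to help, and because the product would be a small-ring lactam that gives little reward on the way down.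

Now walk along the computed path. Two conventions come in here: charges are IAO charges and bond orders are Wiberg bond orders in the IAO basis, and the level is B3LYP-D3(BJ)/def2-SVP in the gas phase and the energies are given in electronic energy, unless something else is named; a barrier is counted from the minimum at the reactant end of the path.

Look at the middle of the stretch and ask where the two new contacts and the old carbon-carbon bond stand: at 51% of the stretch of the path in which the bonds change the electronic energy at B3LYP-D3(BJ)/def2-SVP in the gas phase is 71.4 kcal/mol above the minimum at the reactant end of the path, with C1-C5 at 1.75 Å (bond order 0.40), C8-N9 at 1.67 Å (0.50), C1-C8 at 1.60 Å (0.79).

Next, where is the top? In the calculation, the transition state comes at 63% of the stretch of the path in which the bonds change. The climb to it comes out as a barrier of 78.7 kcal/mol in electronic energy above the minimum at the reactant end of the path at B3LYP-D3(BJ)/def2-SVP in the gas phase. A single-point check on the same geometries yields a barrier of 78.8 kcal/mol in electronic energy above the minimum at the reactant end of the path at ωB97M-V/def2-TZVP//B3LYP-D3(BJ)/def2-SVP in the gas phase. On the height, the blind forecast of 57.0 kcal/mol for the barrier in electronic energy above the minimum at the reactant end of the path at B3LYP-D3(BJ)/def2-SVP in the gas phase came out 21.7 kcal/mol too low. As to where the summit lies, the blind forecast that the transition state would be central holds: judged by how far the bond changes have come, the transition state is central.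

Beyond the top, look again at the same three bonds: at 75% of the stretch of the path in which the bonds change the electronic energy at B3LYP-D3(BJ)/def2-SVP in the gas phase is 73.5 kcal/mol above the minimum at the reactant end of the path, with C1-C5 at 1.52 Å (bond order 0.79), C8-N9 at 1.51 Å (0.86), C1-C8 at 1.83 Å (0.37).

That leaves your question about sequence. For the ring closure against the bond that breaks, along the path C1-C5 changes before C1-C8. The forecaster's guess that C1 would let go of C8 before it took on C5 therefore does not hold. The blind forecast that the path would run in two stages does not hold: the path runs in one stage. Between the two bonds that form, the forecast that C8-N9 would change before C1-C5 along the path has the numbers leaning in its favour: the bond orders at both points put C8-N9 ahead, though not by enough on every measure for a firm call.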